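Look at the two ethers in front of you, `[CH2:5]=[CH:2][O:7][CH2:9]/[CH:1]=[CH:6]\c1cccc(F)c1` and `[CH2:5]=[CH:2][O:7][CH2:9]/[CH:1]=[CH:6]\CC#N`. Both have a vinyl group on O7, made up of C2 and C5, and both have an allyl arm on the other side of that oxygen, running C9, C1, C6. What differs? Only the group on C6: a 3-fluorophenyl group in one member, a cyanomethyl group in the other. And where does that group sit? Directly on a reacting atom, one that gains a bond. In this step C5-C6 forms and O7-C9 breaks. Meanwhile C2-O7 rises to a double bond, C5-C2 drops to a single bond, C1-C6 drops to a single bond and C9-C1 rises to a double bond. In both members the reacting atoms form a ring of six atoms, a chair.

What would you expect from the structures alone? The forecaster reasoned that both groups would be forced into a pseudoaxial site of the chair. The forecaster argued that the aryl ring would be conjugated with the C1-C6 double bond in the reactant. That conjugation should be largely lost as C6 pyramidalizes. The ring might give some of this back at C6, but the forecaster judged that the loss and a flat ring wedged against the vinyl group would outweigh that gain. The forecaster pictured the cyanomethyl group as a small saturated arm with no conjugation to lose. Its mild inductive pull was thought to help C6 accept electron density from the vinyl end. The forecaster concluded that the cyanomethyl member would have the lower barrier and put a size on the gap.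

A word on the energies: barriers are counted from the reactant at its lowest located minimum; unless something else is named they are given in electronic energy, in the gas phase, at ωB97M-V/def2-TZVP//B3LYP-D3(BJ)/def2-SVP. On the two barriers, the blind forecast that the cyanomethyl member would have the lower barrier holds: the barrier in electronic energy above the reactant at its lowest located minimum at ωB97M-V/def2-TZVP//B3LYP-D3(BJ)/def2-SVP in the gas phase for the cyanomethyl member, 33.3 kcal/mol, is lower than that for the 3-fluorophenyl member, 36.0 kcal/mol. The blind forecast of 1.5 kcal/mol for the gap by which the cyanomethyl member would lie below the other, both barriers taken in electronic energy above the reactant at its lowest located minimum at ωB97M-V/def2-TZVP//B3LYP-D3(BJ)/def2-SVP in the gas phase, came out 1.2 kcal/mol too small, which counts as a hit. Set side by side in the calculation, the barrier in electronic energy above the reactant at its lowest located minimum at ωB97M-V/def2-TZVP//B3LYP-D3(BJ)/def2-SVP in the gas phase of the 3-fluorophenyl member lies 2.7 kcal/mol above that of the cyanomethyl member.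

Now you can look inside the two transition states. The charges are IAO charges and the bond orders are of Wiberg's kind, in the IAO basis, at B3LYP-D3(BJ)/def2-SVP. Start at C6, the carbon that carries the change. What is the new bond doing there? C5-C6 at the transition state of the 3-fluorophenyl member, 2.41 Å, is longer than that bond at the transition state of the cyanomethyl member, 2.36 Å. Next comes the bond that breaks. O7-C9 at the transition state of the cyanomethyl member, 1.91 Å, is shorter than that bond at the transition state of the 3-fluorophenyl member, 1.97 Å. How do the two bonds stand within each member? O7-C9 is further along than C5-C6 at the transition state of the 3-fluorophenyl member, and at the transition state of the cyanomethyl member, C5-C6 is less advanced than O7-C9. Where on the path do these structures stand? The transition state is central in both members. And the charges on the reacting atoms? The two members are about the same in the charge on C5, the charge on O7, the charge on C9 and the charge on C6, all at the transition state.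

Where does the step end? The reaction energy in electronic energy between the separate, relaxed molecules of the two sides at ωB97M-V/def2-TZVP//B3LYP-D3(BJ)/def2-SVP in the gas phase for the 3-fluorophenyl member, -15.8 kcal/mol, is higher than that for the cyanomethyl member, -19.7 kcal/mol. The barrier in electronic energy above the reactant at its lowest located minimum at B3LYP-D3(BJ)/def2-SVP in the gas phase for the 3-fluorophenyl member, 30.5 kcal/mol, is higher than that for the cyanomethyl member, 27.8 kcal/mol.

Does the O7-C9 distance at the transition state go along with the barrier?

In this pair the lower barrier in electronic energy above the reactant at its lowest located minimum at ωB97M-V/def2-TZVP//B3LYP-D3(BJ)/def2-SVP in the gas phase goes with the shorter O7-C9 distance at the transition state.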